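In `C(=C\c1c(C#N)c(C)nn1-c1ccccc1)/c1cc(Cl)c(c([c:4]1)N(C(=O)CC)C[CH:6]=[CH2:5])O>>c1ccccc1-n1nc(C)c(C#N)c1/C=C/c1[c:4]2c(N(C(CC)=O)C[CH:6][CH2:5]2)c(c(c1)Cl)O`, the radical carbon C4 stands in a benzene ring between the carbon carrying the amide nitrogen and the carbon carrying the alkenyl chain. The ring also carries a hydroxyl group and a chlorine atom. The nitrogen bears a propanoyl group and an allyl group, whose terminal methylene carbon is C5 and whose inner alkene carbon is C6. In the product C5 is bonded to C4, and C6 is a radical centre in the new ring. C5-C4 forms, and C5-C6 falls to a single bond. The drawing shows a six-membered ring closure by an aryl radical on an allyl group.

The forecaster reasoned that an aryl radical would add to an alkene terminus with a very small intrinsic barrier. The forecaster argued that the tether would supply the cost, because the chain through the nitrogen would have to bend to bring C5 up to C4. Freezing the allyl rotors should add further free energy. The expected free energy barrier would thus combine the intrinsic barrier with the costs of the tether and the rotors. The forecaster thought that a carbon-carbon sigma bond replacing a pi bond would make the step strongly exothermic. The forecaster concluded that the transition state would be early and that C5-C4 would stay long there.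

Now the distances. The calculation gives C5-C6 measuring 1.33 Å at the path's reactant end. The saddle-point geometry has a C5-C4 separation of 2.30 Å in the transition structure and a C5-C6 distance of 1.35 Å in the transition structure. The guess of 2.30 Å for C5-C4 turned out right to the printed digit. The new ring shows C5-C4 of length 1.51 Å at the product end and a C5-C6 distance of 1.49 Å at the product end of the path.

What is the barrier? Gas-phase free energy (298 K and 1 atm, Grimme's treatment of low modes) is meant, counted from the reactant-side minimum. Both energies and geometries were computed with a neural network potential, OrbMol v2. Closing the ring costs a barrier of 5.3 kcal/mol. The blind guess of 9.5 kcal/mol for the barrier lay 4.2 kcal/mol too high. Ring closure comes with a reaction energy that comes to -33.9 kcal/mol from start to end of the path. The path was traced from one starting conformer. The potential stands in for ωB97M-V in def2-TZVPD.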